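Student: How close can somebody come to the transition state of this cycloaddition from the drawn structures alone?

Take stock of what the forecaster had. It saw the two reactants, the product, the list of bonds that change, the method and the medium, and the questions put to it. It saw no computed length, no energy and no bond order.

The reaction as drawn is `Fc1cccc([C:4]#[N+:9][O-:3])c1.O=C[C:1](Cl)=[CH2:5]>>O=C[C@:1]1(Cl)[C:4](c2cccc(F)c2)=[N:9][O:3][CH2:5]1`. To name the molecules: partner A is `[O-:3][N+:9]#[C:4]c1cccc(F)c1`, which bears O3, C4 and N9, and partner B is `[CH2:5]=[C:1](Cl)C=O`, which bears C1 and C5. In partner A the carbon C4 carries the fluorophenyl ring and is joined to N9, which bears O3. In partner B the carbon C1 carries the chlorine and the aldehyde group, and C5 is an unsubstituted methylene end. The bond C4-C1 forms and the bond O3-C5 forms, so a ring of five atoms closes, an isoxazoline with C1 as its quaternary carbon.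

Now the reasoning. The forecaster reasoned that the aldehyde group activates the alkene and that the chlorine polarises it further. It thought the highest occupied orbital of the dipole to be weighted on the oxygen end, and it thought the empty orbital of the alkene to be largest on the methylene carbon. From that pairing the forecaster expected the oxygen-to-methylene contact to be the tighter one at the saddle point, and it expected the carbon-carbon contact to be the more stretched one. It also expected the substituents at the carbon-carbon end to push the geometry the same way. On the barrier, the forecaster argued that an activated alkene should keep the climb low, and it expected the stabilisation of the complex to be lost on the way up. Since the ring closure should release energy, the forecaster expected a transition state that comes early, with both new bonds still extended.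

Then the calculation, beginning with the geometry. As to the course of the reaction, the path runs in one stage, and the reacting atoms form a ring of five atoms at the saddle point, with the enal s-cis. The optimised saddle point has C4-C1 measuring 2.26 Å at the transition state, against C4-C1 measuring 1.52 Å at the product end of the path. For this carbon-carbon distance, the blind forecast of 2.35 Å for C4-C1 at the transition state came out 0.09 Å too long, which counts as a hit. The other new contact is O3-C5 measuring 2.04 Å, and the ring ends with O3-C5 measuring 1.44 Å at the product end of the path. The blind forecast of 2.05 Å for O3-C5 at the transition state came out 0.01 Å too long, which counts as a hit.

How far have the bonds come? A convention is needed here: the bond orders are of Wiberg's kind, in the IAO basis and the charges are IAO charges, at B3LYP-D3(BJ)/def2-SVP. By that count, C4-C1 has made 26% of its change in bond order at the transition state, and O3-C5 has made 37% of its change in bond order. Across the pair, the two forming bonds have made 32% of their change in bond order on average. On the position of the saddle point along the path, the blind forecast that the transition state would be early holds: this is an early transition state.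

Energies come last, and they too need their convention: what follows is electronic energy at PBE0-D3(BJ)/def2-TZVP on geometries from B3LYP-D3(BJ)/def2-SVP in the gas phase wherever nothing else is named, with each barrier counted from the complex of the two partners. The ring closure comes out with a reaction energy of -36.9 kcal/mol in electronic energy between the minima at the two ends of the path at PBE0-D3(BJ)/def2-TZVP//B3LYP-D3(BJ)/def2-SVP in the gas phase. One way to look at the climb is to split it, counted from the free molecules: the 21.3 kcal/mol of electronic energy to distort partner A, the 6.5 kcal/mol of electronic energy to distort partner B and the electronic interaction energy of -20.0 kcal/mol between them add up to the barrier of 7.8 kcal/mol in electronic energy above the separated molecules at B3LYP-D3(BJ)/def2-SVP in the gas phase. From the complex, the calculation finds a barrier in electronic energy above the complex of the two partners at PBE0-D3(BJ)/def2-TZVP//B3LYP-D3(BJ)/def2-SVP in the gas phase that comes to 15.2 kcal/mol. Set against that number, the blind forecast of 11.5 kcal/mol for the barrier in electronic energy above the complex of the two partners at PBE0-D3(BJ)/def2-TZVP//B3LYP-D3(BJ)/def2-SVP in the gas phase came out 3.7 kcal/mol too low.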